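The forecaster saw the structures, the bonds that change, the level, the medium and the question put to it; it saw no number of the calculation. The step as drawn is `CC[C@H:3]([C:8]#[C:4]C)[O:7][S:2]C>>CC[CH:3]=[C:8]=[C:4](C)[S@@:2](C)=[O:7]`. The step drawn here, read from left to right, is a [2,3]-sigmatropic rearrangement of a propargylic sulfenate to an allenyl sulfoxide.

The drawing can be read atom by atom. C3 bears an ethyl group, a hydrogen, the alkyne carbon C8 and O7. O7 joins C3 to S2, and S2 carries a methyl group. C8 is triple-bonded to C4, and C4 carries the other methyl group. On the product side C3, C8 and C4 form the allene chain, while S2 bears a methyl group and O7 as well as C4. Two drawn changes define the step: C4-S2 forms and C3-O7 breaks. The reacting atoms O7, S2, C4, C8 and C3 make up a ring of five atoms at the transition state.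

From these structures the forecaster reasoned that the sulfur lone pair would be a good nucleophile. The forecaster reasoned that the oxygen-carbon bond of the sulfenate would be weak. The sulfoxide was expected to lie far below the sulfenate. The forecaster concluded that the barrier would stay well under what a simple alkyl migration would need. The forecaster argued that a strongly exothermic step should have a transition state resembling the reactant. C3-O7 should be loosened at that point, but the forecaster pictured it as far from fully broken. C4-S2 was expected to be still long and only beginning to form. The forecaster judged that the saddle point would lie on the early side of the path.

The geometry of the path comes next. The path has a single stage, and its saddle point has a single imaginary frequency of 272i cm-1. Within that mode, of the stretching of the two forming and breaking bonds in the imaginary mode, C3-O7 makes up 56%, and of the stretching of the two forming and breaking bonds in the imaginary mode, C4-S2 makes up 44%.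

On the bond that breaks, the optimised structures have C3-O7 measuring 1.44 Å at the reactant end of the path and C3-O7 measuring 1.99 Å at the transition state. The forecast of 2.02 Å for C3-O7 proved 0.03 Å too long, which counts as a hit.

For the new bond to sulfur, the structures at the two relevant points of the path have C4-S2 measuring 1.86 Å at the product end of the path and C4-S2 measuring 2.35 Å at the transition state. The forecast of 2.50 Å for C4-S2 proved 0.15 Å too long, which counts as a hit.

To describe the bonding along the ring, the bond orders are of Wiberg's kind, in the IAO basis and the charges are IAO charges. The saddle point carries C3-O7 with a bond order of 0.40 at the transition state and C4-S2 with a bond order of 0.36. Elsewhere in the ring the calculation has C8-C3 with a bond order of 1.41, O7-S2 with a bond order of 1.14 and C4-C8 with a bond order of 2.32.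

The charges on the two heteroatoms can be read in pairs. Sulfur shows S2 with a charge of 0.33 e at the reactant end of the path and S2 with a charge of 0.67 e at the transition state. Oxygen shows O7 with a charge of -0.51 e at the reactant end of the path and O7 with a charge of -0.69 e at the transition state.

How far has each bond come at the saddle point? Here C3-O7 has covered 58% of the way to its product bond order, and C4-S2 has covered 46% of the way to its product bond order. Over both bonds, the two forming and breaking bonds have made 52% of their change in bond order on average, with a synchronicity of 0.88 at the transition state. The blind forecast that the transition state would be early does not hold: this is a central transition state.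

The energies remain. What follows is enthalpy at B3LYP-D3(BJ)/def2-SVP in the gas phase, with each barrier counted from the minimum at the reactant end of the path, wherever nothing else is named. For the overall step the calculation has a reaction energy of 5.5 kcal/mol at B3LYP-D3(BJ)/def2-SVP in the gas phase, in enthalpy, between the minima at the two ends of the path.

The medium was tested with continuum models. As one check, at B3LYP-D3(BJ)/def2-SVP, in electronic energy, the SMD (solvation model based on density) continuum model of acetonitrile in place of the gas phase moves the barrier, counted from the reactant at its lowest located minimum, by 0.2 kcal/mol: the two values count as about the same. A second check concerns toluene: at B3LYP-D3(BJ)/def2-SVP, in electronic energy, the SMD (solvation model based on density) continuum model of toluene in place of the gas phase moves the barrier, counted from the reactant at its lowest located minimum, by 0.1 kcal/mol: the two values count as about the same.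

The saddle point and its minima, taken unchanged, yield a barrier of 21.3 kcal/mol at M06-2X/def2-TZVP//B3LYP-D3(BJ)/def2-SVP in the gas phase, in enthalpy, above the minimum at the reactant end of the path. A second treatment of the same structures yields a barrier of 19.3 kcal/mol at ωB97M-V/def2-TZVP//B3LYP-D3(BJ)/def2-SVP in the gas phase, in enthalpy, above the minimum at the reactant end of the path. A third yields a barrier of 18.4 kcal/mol at B3LYP/6-31G(d)//B3LYP-D3(BJ)/def2-SVP in the gas phase, in enthalpy, above the minimum at the reactant end of the path. A fourth yields a barrier of 17.5 kcal/mol at B3LYP-D3(BJ)/def2-SVP in the gas phase, in enthalpy, above the minimum at the reactant end of the path. The blind forecast of 17.0 kcal/mol for the barrier in enthalpy above the minimum at the reactant end of the path at B3LYP-D3(BJ)/def2-SVP in the gas phase proved 0.5 kcal/mol too low, which counts as a hit. Oxidised sulfur needs a larger basis than def2-SVP. This step's reaction energy is better taken from ωB97M-V/def2-TZVP, which on the same geometries gives -2.5 kcal/mol in enthalpy. Whether the step is uphill or downhill therefore depends on the level.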